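A: Take what the forecaster could see: the reactant `C[CH2:3][C:8](C)(O)[C:1](C)(C)[O:2]N`, the two products `C[C:1](C)=[C:8](C)O` and `C[CH2:3][O:2]N`, and which bonds change. It saw nothing of the calculation itself.

B: Read the drawing for me.

A: C3 is the methylene carbon of the ethyl group on C8, and C8 also bears a methyl and a hydroxyl group. C1 bears two methyl groups and O2, which carries the amino group. C8-C3 breaks, C1-O2 breaks, C3-O2 forms, and C1-C8 rises to a double bond. The reacting atoms form a ring of four atoms at the transition state.

B: How did the forecaster reason toward a barrier?

A: The forecaster reasoned that a four-membered arrangement with a migrating alkyl carbon should cost a great deal. It thought that the two methyl groups on C1, the hydroxyl group on C8 and the aminooxy leaving group should take something off that cost.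

B: And the lengths?

A: The forecaster expected C1-O2 to be strongly stretched, with the aminooxy fragment almost like a separate ion. It reasoned that C3 should be substantially detached from C8, because the ethyl carbon would be handed over from the front side. Of the two breaking bonds, C1-O2 was expected to be the longer one.

B: The look of the transition state?

A: The forecaster pictured both breaking bonds as strongly elongated and the forming bond as still long. It concluded that the transition state would be late.

B: Then the numbers, with their provenance.

Bond orders (Wiberg, IAO basis) and IAO charges are ours, at B3LYP-D3(BJ)/def2-SVP on the geometries of the RGD1 data set. The saddle point and the energies are that set's own: electronic energies at B3LYP-D3/TZVP in the gas phase, each side as the set optimised it, each molecule on its own. The set assigned the saddle point to this reaction with a trained classifier, and it reports no path followed from it at a DFT level.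

A: The ethyl carbon comes up now, and the optimised saddle point has C8-C3 at 2.49 Å at the transition state. On that distance, the forecast of 2.10 Å for C8-C3 came out 0.39 Å too short.

B: And the bond to the leaving group?

A: The same structure has C1-O2 at 1.95 Å. The forecast of 2.30 Å for C1-O2 came out 0.35 Å too long.

B: What of the new bond?

A: The geometry shows C3-O2 at 2.17 Å. In bond orders, the bond order of C8-C3 at the transition state, 0.36, and that of C1-O2, 0.38, are about the same, and the bond between the two substituted carbons appears as C1-C8 with a bond order of 1.36 at the transition state.

B: How high is the saddle point?

A: The reaction as a whole has a reaction energy that comes to 18.1 kcal/mol. The way back meets a reverse barrier of 65.6 kcal/mol above the separate products. In the forward direction the calculation gives a barrier of 83.7 kcal/mol above the reactant. For this height, the blind forecast of 85.0 kcal/mol for the barrier came out 1.3 kcal/mol too high, which counts as a hit.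

B: How far has each bond changed at the saddle point?

A: By shares of bond order, C8-C3 has made 63% of its change in bond order at the transition state, and C1-O2 has made 59% of its change in bond order. For the new bond, C3-O2 has made 37% of its change in bond order. The three forming and breaking bonds have made 53% of their change in bond order on average.

B: Where does that place the transition state?

A: As to its position: the blind forecast that the transition state would be late does not hold: this is a central transition state.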